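The problem as set: take `C[CH2:7][C@@H:2](C)[CH2:1][OH:9]>>C[CH3:7].C[CH2:2][CH:1]=[O:9]`. How high is the barrier, and which of the two new bonds to hydrogen, C7-H9 or C2-H1, is further along at the transition state? For the convention, the level is ωB97M-V/def2-TZVP//B3LYP-D3(BJ)/def2-SVP in the gas phase and the energies are given in electronic energy, unless something else is named; a barrier is counted from the minimum at the reactant end of the path.

I start from the drawing. The alcohol `C[CH2:7][C@@H:2](C)[CH2:1][OH:9]` splits into `C[CH3:7]` and `C[CH2:2][CH:1]=[O:9]`. C7-C2 breaks. H9 leaves O9 and goes to C7, so O9-H9 breaks and C7-H9 forms. H1 leaves C1 and goes to C2, so C1-H1 breaks and C2-H1 forms. C1-O9 rises to a double bond. I commit to that list.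

Now the height. The forecaster reasoned that three strong bonds would have to give way in one transition state. It reasoned, mistakenly, that only a carbon-oxygen double bond would come back in return, when in fact C7-H9 and C2-H1 form as well. The forecaster judged that neither hydrogen transfer was well set up. A very high barrier was therefore expected.

Now the geometry. The forecaster pictured the move of H1 as a short hop between neighbouring carbons, so C2-H1 should be about midway. It reasoned that C7-C2 would have to be largely cut before C7 could take H9, so C7-H9 should be the longer of the two.

On to the numbers. The reacting atoms form a ring of six atoms at the saddle point. For the climb I get a barrier in electronic energy above the minimum at the reactant end of the path at ωB97M-V/def2-TZVP//B3LYP-D3(BJ)/def2-SVP in the gas phase that comes to 98.4 kcal/mol. The blind forecast of 88.0 kcal/mol for the barrier in electronic energy above the minimum at the reactant end of the path at ωB97M-V/def2-TZVP//B3LYP-D3(BJ)/def2-SVP in the gas phase was 10.4 kcal/mol too low.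

Next, the distances. The optimised structure has 1.96 Å for C2-H1 and 1.21 Å for C7-H9 and 1.14 Å for C1-H1 and 1.50 Å for O9-H9 and 2.37 Å for C7-C2 at the transition state. Regarding the hop of H1, the forecast of 1.35 Å for C2-H1 was 0.61 Å too short. The forecast of 1.45 Å for C7-H9 was 0.24 Å too long.

How far has each bond gone? A word on definitions: the charges are IAO charges and the bond orders are of Wiberg's kind, in the IAO basis, at B3LYP-D3(BJ)/def2-SVP. In the calculation, C7-H9 has made 68% of its change in bond order at the transition state, and C2-H1 has made 10% of its change in bond order. The breaking bonds come next: C7-C2 has made 72% of its change in bond order, O9-H9 has made 73% of its change in bond order, and C1-H1 has made 15% of its change in bond order. As for the sequence, along the path C7-H9 changes before C2-H1.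

In short: a barrier of 98.4 kcal/mol in electronic energy above the minimum at the reactant end of the path at ωB97M-V/def2-TZVP//B3LYP-D3(BJ)/def2-SVP in the gas phase; C7-H9 further along than C2-H1 at the transition state.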